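Notes to self on the hydrogen shift in `[CH2:7]=[C:5](/[CH:6]=[CH:1]\[CH3:9])C1OCCO1`, going to `C=C/C=C(\C)C1OCCO1`. What the forecaster could see: the two structures, the bonds that change, the level, the medium and the questions asked. What it could not see: any energy, any length, any bond order from the calculation.

The drawn change is quick to read. H9 sits on the methyl carbon C9 at one end of a chain of five carbons, C9, C1, C6, C5, C7. The H9-C9 bond breaks and the H9-C7 bond forms at the methylene end. In the same step C9-C1 rises to a double bond, C1-C6 drops to a single bond, C6-C5 rises to a double bond and C5-C7 drops to a single bond. The dioxolane ring hangs on C5 and none of its own bonds change.

Now the forecast. The forecaster pictured a hydrogen shift from one end of the diene to the other, with the migrating hydrogen expected roughly midway between its two carbons. The forecaster reasoned that the cis arrangement at the C1-C6 double bond should already bring the methyl group close to the methylene end. In the forecaster's view the acetal on C5 would neither help the transition state nor disturb either double bond, so it expected a barrier like that of the plain cis diene. It thought that barrier should be high because a strong bond from carbon to hydrogen would have to be largely broken, with the new bond expected to pay back only part of that. It reasoned that the freedom of rotation given up on closing the cycle would add something on top. On the position, the forecaster argued that the count of alkyl groups on alkene carbons would be the same on both sides, so the step should be close to thermoneutral. From that the forecaster inferred a saddle point that should be nearly symmetric, with both partial bonds expected to be clearly stretched. It guessed the breaking bond would be very slightly the shorter of the two, and it expected a central transition state.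

On to the calculation, geometry before energy. At the start the optimised structure has an H9-C9 distance of 1.10 Å at the reactant end of the path. The saddle point, marked by a single imaginary frequency of 1582i cm-1, shows an H9-C7 distance of 1.45 Å at the transition state. The forecast of 1.46 Å for H9-C7 was 0.01 Å too long, which counts as a hit. The bond on the methyl side comes out as an H9-C9 distance of 1.42 Å. For this second length, the forecast of 1.43 Å for H9-C9 was 0.01 Å too long, which counts as a hit.

How far have the bonds come at that point? A word on the definitions: by bond order is meant the Wiberg bond order in the IAO basis, by charge the IAO charge, at B3LYP-D3(BJ)/def2-SVP. The computed picture is that H9-C7 has made 47% of its change in bond order at the transition state, and H9-C9 has made 50% of its change in bond order. Along the carbon chain the saddle point has C9-C1 with a bond order of 1.38 and C1-C6 with a bond order of 1.46, then C6-C5 with a bond order of 1.43 and C5-C7 with a bond order of 1.37. Concerning where the saddle point lies, the blind forecast that the transition state would be central holds: the saddle point is central.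

Last, the energies. Convention for these notes: the level is ωB97X-D/def2-TZVP//B3LYP-D3(BJ)/def2-SVP in the gas phase and the energies are given in free energy (low modes after Grimme, 1 M), unless something else is named; a barrier is counted from the reactant at its lowest located minimum. The product side lies at a -5.0 kcal/mol reaction energy in free energy (low modes after Grimme, 1 M) between the separate, relaxed molecules of the two sides at ωB97X-D/def2-TZVP//B3LYP-D3(BJ)/def2-SVP in the gas phase. For a check with another functional, the calculation has a 29.2 kcal/mol barrier in free energy (low modes after Grimme, 1 M) above the reactant at its lowest located minimum at PBE0-D3(BJ)/def2-TZVP//B3LYP-D3(BJ)/def2-SVP in the gas phase. A second one yields a 33.8 kcal/mol barrier in free energy (low modes after Grimme, 1 M) above the reactant at its lowest located minimum at ωB97M-V/def2-TZVP//B3LYP-D3(BJ)/def2-SVP in the gas phase. The number to remember for this step is a 33.4 kcal/mol barrier in free energy (low modes after Grimme, 1 M) above the reactant at its lowest located minimum at ωB97X-D/def2-TZVP//B3LYP-D3(BJ)/def2-SVP in the gas phase. The blind forecast of 35.0 kcal/mol for the barrier in free energy (low modes after Grimme, 1 M) above the reactant at its lowest located minimum at ωB97X-D/def2-TZVP//B3LYP-D3(BJ)/def2-SVP in the gas phase was 1.6 kcal/mol too high, which counts as a hit.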